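`Cl[C:3]([CH:4]=[CH2:1])=[CH2:8].C=CC(=O)[CH:7]=[CH2:6]`

Six atoms make up the ring in which the bonds change, C1, C4, C3, C8, C7 and C6, in the reaction `Cl[C:3]([CH:4]=[CH2:1])=[CH2:8].C=CC(=O)[CH:7]=[CH2:6]>>C=CC(=O)[C@H:7]1[CH2:8][C:3](Cl)=[CH:4][CH2:1][CH2:6]1`. One of the two molecules is a diene, a chain of four carbons in the order C1, C4, C3, C8, with its double bonds at C1-C4 and C3-C8. Both C1 and C8 are methylene ends, and C4 carries one hydrogen. A chlorine sits on C3, the inner carbon next to C8. The other molecule is a ketone whose carbonyl carbon carries two vinyl groups. One of these is the reacting double bond C6-C7: C6 is its methylene end, and C7 stands directly on the carbonyl group. At the transition state, which is exo and s-cis, the carbonyl oxygen lies on the same side of its bond to C7 as the double bond C6-C7. The bonds C1-C6 and C8-C7 form. C1-C4, C3-C8 and C6-C7 each drop to a single bond, and C4-C3 rises to a double bond. The product has a new ring of six carbons, with the chlorine on its double bond, and C7 now bears the carbonyl group and one hydrogen.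

This reaction's class has a card (a summary in numbers, counted over reactions of one class), which rests on 50 reactions of our own computing; each is, as drawn, a Diels-Alder reaction; they all pair itaconic anhydride or a monosubstituted alkene with a 1-substituted or 2-substituted open-chain diene, or a 1,1-disubstituted alkene with a 2-substituted one; of each the card counts the path that puts the dienophile's carbonyl group on its double bond exo (away from the diene's inner carbons) and places the carbon that bears it 1,3 to the diene's substituted carbon on the new ring. Electronic energies throughout, at ωB97M-V/def2-TZVP//B3LYP-D3(BJ)/def2-SVP in the gas phase; barriers are measured from the separated molecules. With 16.7 kcal/mol as their median, eight of ten of the card's barriers fall between 15.3 kcal/mol and 22.0 kcal/mol. The card checks itself: one member is left out and estimated by the median of the rest, and so each in turn; the mean miss is 2.0 kcal/mol, and for 72% of the members the estimate comes within two kcal/mol. The card's estimate for this reaction, made without it, comes to 16.7 kcal/mol. The calculation on this reaction itself puts the barrier at 15.5 kcal/mol. Against the card's middle eight tenths this barrier lies inside the span. By 1.2 kcal/mol the estimate is too high: a miss smaller than the card's mean error, 2.0 kcal/mol. The card tells the two forming bonds by their length: in each of its reactions the shorter one and the longer one; at the saddle point, the shorter forming bond (C1-C6 here) measures 2.05 Å to 2.13 Å in eight of ten of the card's reactions, 2.10 Å by the card's estimate and 2.08 Å in the calculation; the longer forming bond (C8-C7 here) measures 2.39 Å to 2.50 Å in eight of ten of the card's reactions, 2.45 Å by the card's estimate and 2.49 Å in the calculation.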